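`C[N:4]=[CH2:9].C[CH2:5][CH2:3]N`

Start with the groups at the reacting atoms: on one partner N4 carries a methyl group and C9 is a methylene end, and on the other C3 carries the amino group and C5 carries a methyl group, in `C[N:4]=[CH2:9].C[CH2:5][CH2:3]N>>C/[CH:5]=[CH:3]\N.C[NH:4][CH3:9]`. The steps of one class all share one pattern of changing bonds between the same elements; in this step a carbon-hydrogen bond forms, a hydrogen-nitrogen bond forms, two carbon-hydrogen bonds break, a carbon-carbon single bond becomes a double bond and a carbon-nitrogen double bond becomes a single bond; the members are steps that start from two molecules, taken from a public data set and computed anew. For the class it counts which bonds change and which of them share an atom, nothing else in the molecules; no member has more than 9 non-hydrogen atoms.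

The first molecule is a small imine, with its double bond between C9 and N4. The second is propylamine, a saturated chain of three carbons, with H3 on C3 and H5 on the neighbouring carbon C5. Both hydrogens that take part come from the amine. H5-C5 breaks and the new bond C9-H5 forms, placing H5 on the imine carbon. H3-C3 breaks and the new bond N4-H3 forms, placing H3 on the imine nitrogen. In the same step C9-N4 drops to a single bond and C3-C5 rises to a double bond. At the saddle point the reacting atoms form a ring of six atoms. The amine becomes the enamine `C/[CH:5]=[CH:3]\N`, with the new double bond between C3 and C5, and with the amino group on C3 and the methyl group on C5 drawn on the same side of it. The imine becomes dimethylamine, `C[NH:4][CH3:9]`, in which N4 bears the former H3 and C9 is a methyl group holding the former H5.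

Measured from the separated molecules, the two barriers share one level, B3LYP-D3(BJ)/def2-SVP in the gas phase, which also gave geometries and harmonic frequencies; in this class two molecules meet at the saddle point. To the electronic barrier is added the change in zero-point energy, the energy that a molecule's vibrations keep even at absolute zero. In electronic energy the barrier is 39.7 kcal/mol, with zero-point energy 36.8 kcal/mol: this step's correction comes to -2.9 kcal/mol. In the 43 steps counted for this class the median correction is -3.1 kcal/mol, four in five from -3.8 kcal/mol to -2.5 kcal/mol; this step's correction lies inside that range. On a further step of the class take 3.1 kcal/mol off the electronic barrier and keep a margin of 0.7 kcal/mol: that held in at least four of five counted steps. Here: 36.6 kcal/mol with the median correction, 36.8 kcal/mol by the calculation: 0.2 kcal/mol apart, inside the margin. B3LYP-D3(BJ)/def2-SVP puts this step's electronic barrier too low: on the same geometries ωB97M-V/def2-TZVP gives 51.2 kcal/mol.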